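Let us begin with the bonds. In `C/[CH:4]=[CH:9]\[OH:3]>>[H]/[O+:3]=[C-:9]/[CH2:4]C` one hydrogen changes its place: C9-H9 breaks, and C4-H9 forms. You can read the rest off the drawn structures. The reactant `C/[CH:4]=[CH:9]\[OH:3]` has a double bond between the two carbons, and C9 carries both the hydroxyl group and H9. In the product `[H]/[O+:3]=[C-:9]/[CH2:4]C` the methyl-bearing carbon C4 holds the former H9. There C9-C4 drops to a single bond and C9-O3 rises to a double bond, with a formal positive charge on O3 and a formal negative charge on C9.

What does the hydrogen pass through on its way? H9 moves from one carbon to its direct neighbour, so at the saddle point the reacting atoms C9, H9 and C4 form a ring of three atoms.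

Where do the geometries come from? The saddle point and the minima on both sides of it were optimised at B3LYP-D3(BJ)/def2-SVP, and every other level here is a single point on those structures. That leaves you with questions. How high is the barrier for this hydrogen shift? What does each of the other levels give for it? And what does the dispersion term contribute?

A convention comes before any energy: unless something else is named, an energy here is an electronic energy at B3LYP-D3(BJ)/def2-SVP in the gas phase, and a barrier is counted from the minimum at the reactant end of the path.

Now the barriers, one level after another: the barrier in electronic energy above the minimum at the reactant end of the path in the gas phase, always with the saddle point and the minima on both sides as optimised at B3LYP-D3(BJ)/def2-SVP, comes to 61.7 kcal/mol at B3LYP-D3(BJ)/def2-SVP, 61.6 kcal/mol at B3LYP/def2-SVP and 61.3 kcal/mol at M06-2X/def2-TZVP.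

And the energy between the two ends of the path? With the geometry's own level you get a 42.8 kcal/mol reaction energy in electronic energy between the minima at the two ends of the path at B3LYP-D3(BJ)/def2-SVP in the gas phase. The second level in the row gives a 42.9 kcal/mol reaction energy in electronic energy between the minima at the two ends of the path at B3LYP/def2-SVP//B3LYP-D3(BJ)/def2-SVP in the gas phase. The third level in the row yields a 42.5 kcal/mol reaction energy in electronic energy between the minima at the two ends of the path at M06-2X/def2-TZVP//B3LYP-D3(BJ)/def2-SVP in the gas phase.

Now for the shifts. For the dispersion term, at B3LYP-D3(BJ)/def2-SVP, in electronic energy, the D3(BJ) dispersion term moves the barrier, counted from the minimum at the reactant end of the path, by 0.1 kcal/mol, which counts as about the same. For the third level, in electronic energy in the gas phase, the change from B3LYP-D3(BJ)/def2-SVP to M06-2X/def2-TZVP//B3LYP-D3(BJ)/def2-SVP moves the barrier, counted from the minimum at the reactant end of the path, by 0.4 kcal/mol, which counts as about the same.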